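`[CH2:6]1[CH:8]([CH2:1][CH2:5][N:2]([CH2:7]1)S(c1c2ccncc2ccc1)(=[O:3])=O)[NH:9]C(C1CCCCC1)=O`

The part that moves is the saturated ring C1-C5-N2-C7-C6-C8, shown here in the whole molecule: `[CH2:6]1[CH:8]([CH2:1][CH2:5][N:2]([CH2:7]1)S(c1c2ccncc2ccc1)(=[O:3])=O)[NH:9]C(C1CCCCC1)=O`. The step is a piperidine ring moving out of its chair. On N2 sits a sulfonyl group bearing an isoquinoline, and on C8 sits the amide nitrogen N9, which holds H9 and a cyclohexyl carbonyl. Which chair do you start from? The chair is the one in which N9 on C8 is axial. The origin of both energies and geometries is a neural network potential named OrbMol v2.

The forecaster, who saw only the drawing and the motion, began from a plain carbon ring, which was mistakenly taken to eclipse torsions all the way round to leave its chair, when its half-chair eclipses only some of them. Two features were taken to cut that cost here: N2 was flattened by the sulfonyl group, and the torsions about C5-N2 and C7-N2 were softer than those about carbon–carbon bonds, so the crossing point could place some of its eclipsing strain around N2. The forecaster also judged the start to be the less favoured chair, with N9 axial and gauche contacts that eased as the ring distorted, which lifted the floor beneath the transition state. Across the ring, H9 on N9 was seen approaching O3 as C8 and N2 tipped toward a boat-like arrangement, and that incipient hydrogen bond was thought to help the twist-boat end point chiefly and the barrier top a little. The cyclohexyl carbonyl and isoquinoline groups were expected simply to rotate away. The forecast therefore settled on a barrier somewhat below the carbocyclic value.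

What did the calculation find? The two minima are a chair and a twist-boat. The potential aims to copy ωB97M-V in def2-TZVPD. Now take the energies in turn. Barriers start from the first minimum, as gas-phase electronic energy, if nothing else is said. The path gives a barrier of 5.3 kcal/mol in electronic energy and 6.7 kcal/mol as the free energy of activation at 298 K (low modes after Grimme). The path was traced from one starting conformer. The guess of 8.5 kcal/mol for the barrier in electronic energy ended up 3.2 kcal/mol too high. And the ends of the step? The end minus the start is -0.4 kcal/mol in electronic energy, too little to call one the lower. The free energy of the step at 298 K comes to 0.7 kcal/mol.

What happens to the geometry along the way? The ring's puckering amplitude moves from 0.57 Å through 0.57 Å at the transition state to 0.74 Å. In the chair the total of the bond angles around N2 is about 345°, at the transition state 350°, in the twist-boat about 355°. The contact H9···O3 is 4.8 Å in the chair, 2.5 Å at the saddle point and 2.2 Å in the twist-boat. Whether this chair is the lower of the two was not computed. This is the first leg of a ring inversion; the way on to the other chair was not computed.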